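A carbon bearing a hydroxyl group stands next to a carbon-carbon triple bond whose other end bears a second hydroxyl group: `C[CH:2]([C:7]#[C:4]O)[OH:5]>>C[CH:2]=[C:7]=[C:4](O)[OH:5]`. Sorted by what happens to the bonds, this step stands with steps that start from one molecule, from two public data sets, recomputed alike, in which likewise a carbon-oxygen bond forms, a carbon-oxygen bond breaks, a carbon-carbon single bond becomes a double bond and a carbon-carbon triple bond becomes a double bond. For the class it counts which bonds change and which of them share an atom, nothing else in the molecule; no member has more than 8 non-hydrogen atoms. In the reactant, C2 carries a methyl group, one hydrogen and the hydroxyl group of O5, and it is joined to C7 by a single bond. C7 bears no substituent and is joined to C4 by the triple bond. C4 carries a hydroxyl group of its own, so the molecule is an alcohol at C2 and an ynol at C4. In the step, O5 migrates with its hydrogen from C2 to C4. C2-O5 breaks and O5-C4 forms as a new bond; C4-C7 drops to a double bond and C2-C7 rises to a double bond. At the saddle point, O5, C2, C7 and C4 form a ring of four atoms. The product is an allene: C7 now stands between two double bonds, C2 bears the methyl group and one hydrogen, and C4 bears two hydroxyl groups. Gas phase, electronic energies, barriers from the minimum at the reactant end of the path; the geometries come from B3LYP-D3(BJ)/def2-SVP. Between B3LYP/def2-SVP and B3LYP-D3(BJ)/def2-SVP this step's barrier moves by -0.7 kcal/mol: from 56.0 kcal/mol to 55.3 kcal/mol. In its class, 34 steps computed alike, the same change comes to -0.8 kcal/mol in the median and to between -1.4 kcal/mol and -0.5 kcal/mol in eight of ten: this step lies inside that span. For a next step of this class computed alike, add the class's median to its barrier at B3LYP/def2-SVP and allow 0.6 kcal/mol either way for the barrier at B3LYP-D3(BJ)/def2-SVP: in the class itself that held for eight of ten or more of the steps. Left as it stands, this step's 56.0 kcal/mol at B3LYP/def2-SVP lies 0.7 kcal/mol from its barrier at B3LYP-D3(BJ)/def2-SVP; the sum with the median, 55.2 kcal/mol, is 0.1 kcal/mol off, within the allowance. The 34 steps counted include this step.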